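How do the bonds change in `CO[C:9]([O:3][CH2:5][C:8](Br)=[CH2:4])=[CH2:6]>>CO[C:9](=[O:3])[CH2:6][CH2:4][C:8](Br)=[CH2:5]`, and how far does the barrier of this step depend on the kind of calculation behind it?

The bond to be made is C6-C4, and the bond to be broken is O3-C5. As drawn, from left to right, this step is a Claisen-type [3,3]-sigmatropic rearrangement of an allyl vinyl or allyl aryl ether, sulfide or amine.

Take the reactant atom by atom. It is a ketene acetal, and C9 is its acetal carbon: C9 carries a methoxy group, is bonded to O3, and holds the terminal methylene carbon C6 by a double bond. O3 is bonded to the methylene carbon C5, and C5 is bonded to C8. C8 bears a bromine atom and holds the terminal methylene carbon C4 by a double bond. The reacting atoms thus make up an open chain of six, running C6, C9, O3, C5, C8, C4, and its two ends, C6 and C4, are the carbons that have to meet. Both ends bear hydrogens alone. The substituents stand inside the chain, the methoxy group on C9 and the bromine atom on C8.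

Four other bonds change their order. C9-O3 rises to a double bond, and C5-C8 rises to a double bond. C6-C9 drops to a single bond, and C8-C4 drops to a single bond.

The product is a methyl ester. Its new C6-C4 bond links two methylene carbons, C9 now bears the carbonyl oxygen O3 beside the methoxy group, and C8 bears its bromine atom beside a new terminal methylene carbon, C5. Neither molecule contains a ring as drawn.

The geometries come from B3LYP-D3(BJ)/def2-SVP; the barriers, electronic energies in the gas phase, count from the reactant at its lowest located minimum. Between B3LYP/def2-SVP and B3LYP-D3(BJ)/def2-SVP this step's barrier moves by -2.1 kcal/mol: from 23.2 kcal/mol to 21.1 kcal/mol. That move has a median of -3.3 kcal/mol in its class (2,091 steps computed alike) and runs from -5.2 kcal/mol to -1.6 kcal/mol in eight of ten: this step lies inside that span. Add the class's median to a barrier at B3LYP/def2-SVP: in eight of ten or more of these steps the sum lay within 1.9 kcal/mol of the barrier at B3LYP-D3(BJ)/def2-SVP; on a next step of the class allow for as much. Tried on this step: 19.9 kcal/mol expected, 21.1 kcal/mol found at B3LYP-D3(BJ)/def2-SVP: off by 1.2 kcal/mol, inside the allowance.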